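`Cc1cc(C(C)(C)C)c[c:8]([N:7]=[N+:9]=[N-:4])[n:3]1`

Let us begin with what the drawing gives us. We have an azide group on C8, and C8 is bonded directly to the ring nitrogen N3. The other ring carbon next to N3 carries a methyl group, and a tert-butyl group stands on the ring carbon across from N3. We write the step out in full: `Cc1cc(C(C)(C)C)c[c:8]([N:7]=[N+:9]=[N-:4])[n:3]1>>Cc1cc(C(C)(C)C)c[c:8]2[n:7][n:9][n:4][n:3]12`. The step drawn here, read from left to right, is an azide-tetrazole ring closure. Reading across the arrow, we see the bond N3-N4 form, and the drawing shows no bond breaking. The new ring has five atoms: N3, C8, N7, N9 and N4.

Let us take up the forecaster's line of thought while the board still holds no energy. The forecaster reasoned that the lone pair on N3 would attack N4. It reasoned that the azide would have to turn toward N3 and bend away from linear, and it thought these motions would make up part of the climb. The forecaster thought that forming a bond with none broken should ease the climb. The forecaster expected the growing tetrazole ring to ease it as well. The forecaster judged that the two alkyl groups should make N3 a slightly better nucleophile. For the end of the step, the forecaster reasoned that the pyridine ring would give up some of its character and the azide would become a tetrazole. It concluded that the closed form should lie below the open azide.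

Now we need a convention: unless something else is named, an energy here is an electronic energy at ωB97M-V/def2-TZVP on geometries from B3LYP-D3(BJ)/def2-SVP in the gas phase and a barrier is counted from the reactant at its lowest located minimum. For the closure, the calculation gives a 19.2 kcal/mol barrier in electronic energy above the reactant at its lowest located minimum at ωB97M-V/def2-TZVP//B3LYP-D3(BJ)/def2-SVP in the gas phase. On the height of the climb, the blind forecast of 21.0 kcal/mol for the barrier in electronic energy above the reactant at its lowest located minimum at ωB97M-V/def2-TZVP//B3LYP-D3(BJ)/def2-SVP in the gas phase lies 1.8 kcal/mol over the calculated value and counts as a hit.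

What happens if we take the path's own starting point as our zero? That count comes to a 19.2 kcal/mol barrier in electronic energy above the minimum at the reactant end of the path at ωB97M-V/def2-TZVP//B3LYP-D3(BJ)/def2-SVP in the gas phase.

Next we keep the geometries and change the method. On the geometries optimised at B3LYP-D3(BJ)/def2-SVP, the saddle point's and those of the minima on both sides, the barrier in electronic energy above the reactant at its lowest located minimum in the gas phase comes to 19.4 kcal/mol at B3LYP-D3(BJ)/def2-SVP, 16.7 kcal/mol at B3LYP-D3(BJ)/6-31G(d), 21.5 kcal/mol at M06-2X/6-311+G(d,p), 19.7 kcal/mol at PBE0-D3(BJ)/def2-SVP and 19.2 kcal/mol at ωB97M-V/def2-TZVP. We can go through the shifts one at a time. Set against B3LYP-D3(BJ)/def2-SVP, B3LYP-D3(BJ)/6-31G(d)//B3LYP-D3(BJ)/def2-SVP lowers the barrier, counted from the reactant at its lowest located minimum, by 2.7 kcal/mol; both barriers are in electronic energy in the gas phase. Moving along our list, set against B3LYP-D3(BJ)/def2-SVP, M06-2X/6-311+G(d,p)//B3LYP-D3(BJ)/def2-SVP raises the barrier, counted from the reactant at its lowest located minimum, by 2.1 kcal/mol; both barriers are in electronic energy in the gas phase. Last, set against B3LYP-D3(BJ)/def2-SVP, PBE0-D3(BJ)/def2-SVP//B3LYP-D3(BJ)/def2-SVP moves the barrier, counted from the reactant at its lowest located minimum, by 0.3 kcal/mol: the two values count as about the same; both barriers are in electronic energy in the gas phase.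

Where does the step lead? The closure has a reaction energy that comes to -6.4 kcal/mol in electronic energy between the reactant and the product, each at its lowest located minimum at ωB97M-V/def2-TZVP//B3LYP-D3(BJ)/def2-SVP in the gas phase. The path has a reaction energy that comes to -6.4 kcal/mol in electronic energy between the minima at the two ends of the path at ωB97M-V/def2-TZVP//B3LYP-D3(BJ)/def2-SVP in the gas phase. The step shows a reaction energy that comes to -1.1 kcal/mol in electronic energy between the minima at the two ends of the path at B3LYP-D3(BJ)/def2-SVP in the gas phase. The blind forecast of -6.0 kcal/mol for the reaction energy in electronic energy between the reactant and the product, each at its lowest located minimum at ωB97M-V/def2-TZVP//B3LYP-D3(BJ)/def2-SVP in the gas phase lies 0.4 kcal/mol over the calculated value and counts as a hit.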